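A methyl group sits on each of the three reacting carbons in `C[C-:1]=[N+:2]=[C:3](C)C.[H]/N=[CH:9]/C>>[H]/N=[C:9](/C)[C:3](C)(C)/[N:2]=[CH:1]/C`, with a second methyl group on C3 and a hydrogen, H9, on C9. Sorted by what happens to the bonds, this step stands with steps that start from two molecules, from a public data set, recomputed alike, in which likewise a carbon-carbon bond forms, a carbon-hydrogen bond forms, a carbon-hydrogen bond breaks and a carbon-nitrogen double bond becomes a single bond. The class takes in which changing bonds share an atom and leaves out all else in a structure; in size the members go up to 9 non-hydrogen atoms. One molecule is a neutral three-atom chain of C1, N2 and C3 linked by two double bonds, with the formal negative charge on C1 and the formal positive charge on N2. Neither C1 nor C3 carries a hydrogen as drawn. The other molecule is an imine: C9 is the imine carbon, double-bonded to a nitrogen that carries one hydrogen. Between the two molecules, H9 changes its carbon: the C9-H9 bond breaks and the C1-H9 bond forms. The C3-C9 bond forms as the new carbon-carbon link between the two molecules, joining the carbon that gives up H9 to the end of the chain that bears two methyl groups. C3-N2 drops to a single bond. The product is one open-chain molecule with the formal charges gone, in which C9 bears C3 in place of H9, C3 bears C9 as its fourth bond partner, and C1 bears the former H9.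
Barriers from the separated molecules, in electronic energy, in the gas phase, on geometries optimised at B3LYP-D3(BJ)/def2-SVP. This step's barrier reads 23.4 kcal/mol at M06-2X/def2-TZVP and 22.7 kcal/mol at ωB97M-V/def2-TZVP, a move by -0.7 kcal/mol. The class's own record, 54 steps computed alike: a median move of -1.4 kcal/mol, eight of ten from -2.1 kcal/mol to -0.5 kcal/mol: this step lies inside that span. For a next step of this class computed alike, add the class's median to its barrier at M06-2X/def2-TZVP and allow 0.9 kcal/mol either way for the barrier at ωB97M-V/def2-TZVP: the sum lay that near in eight of ten or more of the steps counted. Left as it stands, this step's 23.4 kcal/mol at M06-2X/def2-TZVP lies 0.7 kcal/mol from its barrier at ωB97M-V/def2-TZVP; the sum with the median, 22.0 kcal/mol, is 0.7 kcal/mol off, within the allowance. The 54 steps counted include this step.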